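The bonds that have to break, named by their atom labels, can be read off this drawing: `C[c:3]1[n:9][n:2][n:5](-c2ccc(-c3ccccc3)cc2)[n:8]1>>C[C:3]#[N+:8][N-:5]c1ccc(-c2ccccc2)cc1.[N:9]#[N:2]`. As drawn, from left to right, this step is a loss of dinitrogen from a 2-substituted tetrazole to a nitrile imine.

The two bonds to break are C3-N9 and N5-N2. The reactant holds a five-membered ring of one carbon and four nitrogens, with C3 as the carbon. Going round it, C3 is bonded to N9, N9 to N2, N2 to N5, N5 to N8, and N8 back to C3. C3 carries a methyl group. N5 carries a biphenyl group, attached through a benzene ring that holds a second phenyl ring at its para position. N9, N2 and N8 carry no substituent. The reactant has no formal charge on any atom.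

Two products stand on the right of the drawing. N9 and N2 leave as one molecule of dinitrogen, with N2-N9 drawn as a triple bond. The other product is an open chain of C3, N8 and N5, with C3-N8 drawn as a triple bond. N8 stands in the middle of that chain and bears a formal plus charge, and N5 at its end bears a formal minus charge. C3 now has two neighbours, the methyl carbon and N8. N5 also has two, N8 and a carbon of the biphenyl group. As drawn, the step makes no bond between atoms that were apart in the reactant.

No structure was relaxed in a solvent model: each such model acts on the gas-phase geometries as they are; every barrier here is an electronic energy at B3LYP-D3(BJ)/def2-SVP; a barrier is counted from the reactant at its lowest located minimum. For this step a barrier of 39.0 kcal/mol in the gas phase stands beside one of 39.6 kcal/mol in a conductor-like polarizable continuum model of toluene, a shift of +0.6 kcal/mol with the change of medium. Looking at all 274 counted steps of this class, the same change of medium shifts the barrier by +1.7 kcal/mol in the median, and by +0.6 kcal/mol to +2.0 kcal/mol in eight of ten; this step belongs to those counted and lies at the lower edge of that span. As for a further step of this class, its barrier in the gas phase plus 1.7 kcal/mol stands for the one in the conductor-like model of toluene, the margin being 1.1 kcal/mol, the span's greatest distance from the median; the margin tells how well the one medium's barrier can stand in for the other's, nothing on the continuum model's accuracy; more than half of the median shift is margin here (1.1 kcal/mol of 1.7 kcal/mol): the direction carries to a further step, the size much less so. Carried out on this step, the rule gives 39.0 kcal/mol plus 1.7 kcal/mol, that is 40.7 kcal/mol; the calculation in the conductor-like model of toluene gives 39.6 kcal/mol, so that 1.1 kcal/mol lies between the two, inside the margin; had nothing been added, only 0.6 kcal/mol would lie between the two: this step is served better without the rule.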